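`O=C[C@]1(F)C[C@H:7]2[CH:8]=[CH:2][C@@H:5]1[C:6](=O)[O:4]2>>O=[C:6]=[O:4].O=C[C@]1(F)C[CH:7]=[CH:8][CH:2]=[CH:5]1`

`O=C[C@]1(c2ccccc2)C[C@H:7]2[CH:8]=[CH:2][C@@H:5]1[C:6](=O)[O:4]2>>O=[C:6]=[O:4].O=C[C@]1(c2ccccc2)C[CH:7]=[CH:8][CH:2]=[CH:5]1`

One class holds both reactions shown: taken from left to right as drawn, either one is a retro-Diels-Alder loss of carbon dioxide from the bicyclic adduct of a 2-pyrone and an alkene.

The fluoro member and the phenyl member share the same labelled atoms and the same changes of bonds. On the left-hand side of each stands one bicyclic molecule whose bridgehead carbons C5 and C7 are joined by three bridges of two atoms each: the alkene unit of C2 and C8, the ester unit of C6 and O4, and a two-carbon bridge made of a quaternary carbon and a methylene group. The quaternary carbon is bonded to C5, the methylene group to C7, and C6 carries a carbonyl oxygen. On the right-hand side of each stand two molecules: carbon dioxide, built from C6, O4 and the carbonyl oxygen, and a six-membered carbocycle with the ring atoms C5, C2, C8, C7, the methylene carbon and the quaternary carbon. C5-C6 breaks. C7-O4 breaks. C5-C2 rises to a double bond, C8-C7 rises to a double bond, O4-C6 rises to a double bond, and C2-C8 drops to a single bond.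

One group is changed: the quaternary carbon bears a fluorine atom in the fluoro member and a phenyl ring in the phenyl member, beside a formyl group in each. On the left-hand side this carbon is the neighbour of C5, so the changed group sits next to an atom whose bonds change. On the right-hand side it has the same neighbour, C5, now an end of the double bond to C2, and the methylene carbon lies between it and C7.

One definition serves both members: right-hand side less left-hand side, taken between the separate, relaxed molecules of the two sides; two reaction energies within 1.0 kcal/mol of each other are too close to call; otherwise the more negative one is named as the lower; at neither level is a structure relaxed again: reactants and products stand as optimised at B3LYP-D3(BJ)/def2-SVP; what is compared throughout is the electronic reaction energy in the gas phase.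

At B3LYP-D3(BJ)/def2-SVP the reaction energy of the fluoro member is -5.3 kcal/mol and that of the phenyl member -4.8 kcal/mol, 0.5 kcal/mol from each other: no lower member is named.

The fluoro member has a reaction energy of -12.8 kcal/mol at B3LYP-D3(BJ)/def2-TZVP, the phenyl member one of -11.5 kcal/mol; the difference comes to 1.3 kcal/mol, and the lower value belongs to the fluoro member.

The phenyl member's reaction energy less the fluoro member's equals the energy of an exchange on paper, in which the phenyl member's reaction runs forwards and the fluoro member's backwards.

On going from B3LYP-D3(BJ)/def2-SVP to B3LYP-D3(BJ)/def2-TZVP the reaction energy of the fluoro member shifts by -7.5 kcal/mol, the one of the phenyl member by -6.7 kcal/mol; the difference was +0.5 kcal/mol and becomes +1.3 kcal/mol: a change of 0.8 kcal/mol.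

From 117 reactions of this class 115 pairs were formed and counted: a pair's difference changes by a median of 0.2 kcal/mol, against 6.5 kcal/mol for a reaction energy alone, both as sizes; in eight pairs out of ten the change is 0.5 kcal/mol or less; a lower member is named at B3LYP-D3(BJ)/def2-SVP in 53 pairs; at B3LYP-D3(BJ)/def2-TZVP that member stays lower in 50, gives way in none, and the call is too close in 3; this pair was itself counted for the class.

For one more pair from the class, take the difference at B3LYP-D3(BJ)/def2-TZVP to be its value at B3LYP-D3(BJ)/def2-SVP: within 0.5 kcal/mol of that value eight times out of ten; of the 53 ranked pairs the ranking survives in 50; one reaction energy alone shifts by 6.5 kcal/mol in the median, at least double the 0.2 kcal/mol of a difference; agreement between the two settings is counted; the accuracy of either level is a separate matter.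

In this pair the difference changes by 0.8 kcal/mol, outside the rule's 0.5 kcal/mol; the call is too close at B3LYP-D3(BJ)/def2-SVP; at B3LYP-D3(BJ)/def2-TZVP the lower reaction energy belongs to the fluoro member.

How often such an estimate holds was counted on some computed cases of the class; for further cases it may hold less often.

B3LYP-D3(BJ)/def2-TZVP puts the reaction energies too low: on the same geometries ωB97M-V/def2-TZVP gives -4.1 kcal/mol for the fluoro member and -3.6 kcal/mol for the phenyl member.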